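`C/[C:6](N)=[N+:1](\[O-:3])[NH2:8]`

Two bonds carry this rearrangement: C6-N8 forms and N8-N1 breaks. In the reactant `C/[C:6](N)=[N+:1](\[O-:3])[NH2:8]` the amino nitrogen N8 is attached to N1, which bears a formal positive charge, holds the negatively charged oxygen O3 and is doubly bonded to C6. The carbon C6 also carries a methyl group and an amino group of its own. In the product `C[C:6](N)([NH2:8])[N:1]=[O:3]` N8 has moved over to C6, which now holds a methyl group, two amino groups and N1. As drawn, C6-N1 drops to a single bond and N1-O3 rises to a double bond, and the formal charges are gone. The whole change reads `C/[C:6](N)=[N+:1](\[O-:3])[NH2:8]>>C[C:6](N)([NH2:8])[N:1]=[O:3]`. The migrating atom N8 passes from N1 to the neighbouring atom C6, so C6, N1 and N8 make up a three-membered ring at the transition state, while the changing bond N1-O3 lies outside that ring.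

The drawn structures leave several things open. Where on the path does the transition state lie? How high is it? How do the lengths of the old and the new bond to N8 stand at the top? And do these two bonds change as one event, or one after the other?

Two conventions are needed to follow the path. For the bonds, bond orders are Wiberg bond orders in the IAO basis. For the energies, what follows is electronic energy at B3LYP-D3(BJ)/def2-SVP in the gas phase wherever nothing else is named, with each barrier counted from the minimum at the reactant end of the path.

The place to look at is the triangle of C6, N1 and N8, and in particular the two distances from N8 to its old and its new partner. On the question of location, the transition state lies at 33% of the stretch of the path in which the bonds change. The molecule there can be described in detail: 33% into the stretch of the path in which the bonds change, the electronic energy at B3LYP-D3(BJ)/def2-SVP in the gas phase stands at 45.2 kcal/mol above the minimum at the reactant end of the path; C6-N8 is 2.18 Å long (bond order 0.20), N8-N1 is 1.88 Å long (0.52). For the height of the climb the path itself yields a barrier of 45.2 kcal/mol in electronic energy above the minimum at the reactant end of the path at B3LYP-D3(BJ)/def2-SVP in the gas phase. A single-point energy on the same geometries gives a barrier of 45.1 kcal/mol in electronic energy above the minimum at the reactant end of the path at ωB97M-V/def2-TZVP//B3LYP-D3(BJ)/def2-SVP in the gas phase.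

The question of sequence can now be taken up. The computed bond orders settle it: along the path N8-N1 changes before C6-N8. As for the course of the whole event, along the path the bonds change in one stage.

What remains is the product end of the path. There the thing to look at is again N8: its distance to the carbon that receives it, its distance to the nitrogen that it has left, and the energy that goes with this arrangement. Close to the end, 96% into the stretch of the path in which the bonds change, the electronic energy at B3LYP-D3(BJ)/def2-SVP in the gas phase stands at 5.9 kcal/mol above the minimum at the reactant end of the path; C6-N8 is 1.54 Å long (bond order 0.91), N8-N1 is 2.16 Å long (0.15).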